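Which bonds change in `Clc1ccc([C:9]#[N+:3][S-:5])cc1.C[C:1](C=O)=[CH2:6]>>C[C@:1]1(C=O)[C:9](c2ccc(Cl)cc2)=[N:3][S:5][CH2:6]1`, and how high is the barrier of that step?

Let us start with the bonds that have to be made. C9-C1 forms, and S5-C6 forms: these are the two new bonds, and no bond breaks outright. Two further bonds change order. C9-N3 is triple as drawn on the left and double as drawn on the right, and C1-C6 drops to a single bond.

Now take each molecule in turn. The left-hand one is a chain of three atoms attached to an aryl ring: C9 carries the ring, N3 stands between C9 and S5, and S5 is the terminal atom. As drawn, N3 bears a formal plus charge and S5 a formal minus charge. The aryl ring carries a chlorine para to C9, and that ring is the same on both sides of the arrow. The right-hand molecule has one carbon-carbon double bond, C1-C6. C1 carries a methyl group and a formyl group, and C6 is a methylene end. The formyl group keeps its carbon-oxygen double bond in the product as drawn.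

Next, put the two molecules side by side. The product as drawn has a five-membered ring. Its ring atoms run C1, C9, N3, S5, C6 and back to C1. The drawing also gives the orientation: C9 is joined to C1, the carbon with the methyl and formyl groups, and S5 is joined to C6. In the product the formal charges are gone, and S5 has two single bonds, one to N3 and one to C6. C1 now has four different substituents, and the product is drawn with one configuration there. The calculation treats all of this as one step, and at its saddle point the formyl group is turned s-trans to the reacting C1-C6 double bond.

How high is that step?

Each number in a solvent rests on single points at the gas-phase geometries, in electronic energy at B3LYP-D3(BJ)/def2-SVP, and is set against the gas phase; the barrier is counted from the complex of the two partners; up to 0.5 kcal/mol counts as about the same.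

The calculation puts the step at a barrier of 12.3 kcal/mol in the gas phase.

In acetonitrile the conductor-like model lowers the barrier by 0.2 kcal/mol and SMD raises it by 0.1 kcal/mol: both count as about the same as in the gas phase.

In toluene the conductor-like model lowers the barrier by 0.1 kcal/mol and SMD raises it by 0.5 kcal/mol: both count as about the same as in the gas phase.

Between the two solvents in the conductor-like model the barrier differs by 0.1 kcal/mol, which counts as about the same.

By charge is meant the IAO charge.

The labelled atoms are, as drawn, C9, N3 and S5 of the chain and C1 and C6 of the alkene, and at them C9-C1 and S5-C6 form and C9-N3 and C1-C6 change order.

At the transition state the labelled atoms bear 0.17 e more charge, signs aside, than at the reactant end of the path.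

Take 100 steps computed alike whose labelled atoms bear over 0.10 e more charge, signs aside, at the transition state: acetonitrile in the conductor-like model lowers the barrier in 64 of them, leaves it about the same in 21 and raises it in 15; this step is among the 21 with about the same barrier; in SMD acetonitrile leaves this step's barrier about the same.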